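`CC(C)(C)/[C:9](=[CH:5]/[C:2](C)=[N:4]/C)[CH3:1]`

You have a tert-butyl group and the methyl carbon C1 on C9, one hydrogen on C5, a methyl group on C2, and another methyl group on N4, as you can see in the step as drawn: `CC(C)(C)/[C:9](=[CH:5]/[C:2](C)=[N:4]/C)[CH3:1]>>CC(C)(C)[C:9](/[CH:5]=[C:2](/C)[NH:4]C)=[CH2:1]`. Read the chain from one end to the other: C1, C9, C5, C2, N4. In the reactant C9-C5 and C2-N4 are drawn as double bonds, and H1 is one of the three hydrogens on C1.

As drawn, from left to right, this step is a [1,5] sigmatropic shift of hydrogen from a methyl group, cis to the imine carbon and facing the lone pair of nitrogen, to the nitrogen of a 1-azadiene, giving a dienamine.

What has to happen? H1-C1 breaks and H1-N4 forms. Along the chain, C1-C9 rises to a double bond, C5-C2 rises to a double bond, C9-C5 drops to a single bond and C2-N4 drops to a single bond.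

What would you expect from the structures alone? The forecaster reasoned that the two changes at H1 would be coupled through one cyclic array. The forecaster expected neither bond to lead, so the two should change together. The forecaster expected a path in a single stage with no intermediate. The forecaster judged that the reactant and the product would lie close in energy, so the transition state should sit near the middle of the path. The forecaster reasoned that the nitrogen lone pair would ease the transfer of H1, so the barrier should be somewhat lower than with a carbon in that place.

Now walk the path from the reactant end. What follows is electronic energy at B3LYP-D3(BJ)/def2-SVP in the gas phase, with each barrier counted from the minimum at the reactant end of the path, wherever nothing else is named. By bond order is meant the Wiberg bond order in the IAO basis.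

Where does the transition state lie? The transition state comes at 45% of the stretch of the path in which the bonds change. Put your eye on H1 there, between C1 and N4: once 45% of the stretch of the path in which the bonds change lies behind, the electronic energy at B3LYP-D3(BJ)/def2-SVP in the gas phase has come to 22.5 kcal/mol above the minimum at the reactant end of the path; H1-N4 measures 1.31 Å (bond order 0.45), H1-C1 measures 1.39 Å (0.45). The blind forecast that the transition state would be central holds: at the transition state the two forming and breaking bonds stand, on average, at 52% of their change in bond order; under 40% counts as early and over 60% as late, so it is central; the per cent of the stretch measures something else, the place on the way.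

Do H1-N4 and H1-C1 change together? H1-N4 reaches half of its change at 45% of the stretch of the path in which the bonds change, and H1-C1 reaches half of its change at 44% of that stretch. The blind forecast that the two bonds would change together along the path is left without a verdict here.

And the form of the path, from the reactant end to the product end? The forecast that the path would run in one stage holds: the path runs in one stage.

How high is the barrier? The calculation gives a barrier of 26.8 kcal/mol at ωB97M-V/def2-TZVP//B3LYP-D3(BJ)/def2-SVP in the gas phase, in electronic energy, above the minimum at the reactant end of the path. Along the path itself you find a barrier of 22.5 kcal/mol at B3LYP-D3(BJ)/def2-SVP in the gas phase, in electronic energy, above the minimum at the reactant end of the path. The blind forecast of 31.0 kcal/mol for the barrier in electronic energy above the minimum at the reactant end of the path at B3LYP-D3(BJ)/def2-SVP in the gas phase turned out 8.5 kcal/mol too high.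

Go on along the path and keep your eye on H1, C1 and N4: once 99% of the stretch of the path in which the bonds change lies behind, the electronic energy at B3LYP-D3(BJ)/def2-SVP in the gas phase has come to 7.9 kcal/mol above the minimum at the reactant end of the path; H1-N4 measures 1.02 Å (bond order 0.83), H1-C1 measures 1.93 Å (0.06). The point at 99% of that stretch is not the path's end: its energy stands 7.0 kcal/mol above the minimum at the product end of the path. Then comes a reaction energy of 0.9 kcal/mol at B3LYP-D3(BJ)/def2-SVP in the gas phase, in electronic energy, between the minima at the two ends of the path.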